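What could the forecaster see, and what stayed hidden? It had the drawn reaction: `O=C[C@@H:6]([O:8][CH:4]=[O:3])[CH2:2]C(F)(F)F>>[OH:3][CH:4]=[O:8].O=C/[CH:6]=[CH:2]/C(F)(F)F`. It had no energy, no distance and no bond order from any calculation.

The step drawn here, read from left to right, is an ester pyrolysis (syn elimination of an acid from a carboxylic or carbonic ester).

The drawing can be read without help. C6 carries the aldehyde group and the ester oxygen O8. C2, its neighbour, carries the trifluoromethyl group and H2. O8 is joined to C4, and C4 holds the carbonyl oxygen O3. H2-O3 forms, while H2-C2 and C6-O8 break. C2-C6 rises to a double bond. O8-C4 rises to a double bond and C4-O3 drops to a single bond. The reacting atoms make a ring of six atoms at the transition state. What leaves is `O=CO`, and what stays is `O=C/C=C/C(F)(F)F`.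

The forecaster reasoned from the two substituents toward the barrier. It reasoned that the trifluoromethyl group on C2 would make H2 more acidic and would ease its transfer to O3. The aldehyde group on C6 should let the forming double bond develop conjugation. The same aldehyde group should withdraw electrons from C6 as that carbon takes on some positive character. The trifluoromethyl group was thought to make the alkene carbons electron-poor overall. The forecaster concluded that these effects would roughly cancel. From that balance it inferred a figure for the barrier. The forecaster expected C6-O8 to be stretched yet still short of the product separation. It expected H2-O3 to be roughly midway in its transfer. The forecaster concluded that the transition state would look like neither reactants nor products and would be central.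

How high is the climb? Any height needs a convention: unless the sentence names something else, read every energy as free energy (low modes after Grimme, 1 M) at ωB97M-V/def2-TZVP on geometries from B3LYP-D3(BJ)/def2-SVP in the gas phase and every barrier as measured from the minimum at the reactant end of the path. The climb comes out as a barrier that comes to 46.8 kcal/mol in free energy (low modes after Grimme, 1 M) above the minimum at the reactant end of the path at ωB97M-V/def2-TZVP//B3LYP-D3(BJ)/def2-SVP in the gas phase. The blind forecast of 42.0 kcal/mol for the barrier in free energy (low modes after Grimme, 1 M) above the minimum at the reactant end of the path at ωB97M-V/def2-TZVP//B3LYP-D3(BJ)/def2-SVP in the gas phase was 4.8 kcal/mol too low.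

What does the whole step cost? The calculation gives a reaction energy of 8.1 kcal/mol in free energy (low modes after Grimme, 1 M) between the minima at the two ends of the path at ωB97M-V/def2-TZVP//B3LYP-D3(BJ)/def2-SVP in the gas phase.

Where does H2 stand along the path? Its bond to C2 runs from an H2-C2 distance of 1.10 Å at the reactant end of the path to an H2-C2 distance of 1.36 Å at the transition state. The product end gives the scale for its new bond, with an H2-O3 distance of 0.99 Å at the product end of the path. The optimised structure of the transition state has an H2-O3 distance of 1.26 Å at the transition state. The forecast of 1.26 Å for H2-O3 was exactly right, which counts as a hit.

What of the bond to the ester oxygen? The path starts with a C6-O8 distance of 1.44 Å at the reactant end of the path and reaches a C6-O8 distance of 1.95 Å at the transition state. The forecast of 2.02 Å for C6-O8 was 0.07 Å too long, which counts as a hit.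

Lengths tell where atoms stand, and the state of the bonding is a separate question that needs a definition. By bond order is meant the Wiberg bond order in the IAO basis, by charge the IAO charge, at B3LYP-D3(BJ)/def2-SVP. The saddle point has an H2-O3 bond order of 0.40 at the transition state, an H2-C2 bond order of 0.42 and a C6-O8 bond order of 0.39. Elsewhere in the ring the structure has a C2-C6 bond order of 1.32, an O8-C4 bond order of 1.46 and a C4-O3 bond order of 1.46.

Has charge moved as well? For the migrating hydrogen the calculation has H2 with a charge of 0.17 e at the reactant end of the path and H2 with a charge of 0.29 e at the transition state. For the ester oxygen it has O8 with a charge of -0.33 e at the reactant end of the path and O8 with a charge of -0.43 e at the transition state.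

How far has each bond come? H2-O3 has made 54% of its change in bond order, H2-C2 has made 55% of its change in bond order and C6-O8 has made 57% of its change in bond order. On average the three forming and breaking bonds stand at 55% of their change in bond order, with a synchronicity of 0.99 at the transition state. H2-O3, H2-C2 and C6-O8 are about equally far along at the transition state, and along the path the bonds change in one stage.

Where, then, does the saddle point stand on the path? The blind forecast that the transition state would be central holds: the saddle point is central.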